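The ring to keep in mind for `CO[B:8](OC)[CH2:6][CH:4]=[CH2:7].C=C[CH:1]=[O:9]>>C=C[C@@H:1]([CH2:7][CH:4]=[CH2:6])[O:9][B:8](OC)OC`: at the saddle point the reacting atoms form a ring of six, running B8, C6, C4, C7, C1, O9 and back to B8, and its shape is a chair. Left side of the arrow, boron partner: B8 carries two methoxy groups and the allyl chain, attached through C6, and the double bond of that chain lies between C4 and C7. Left side, other partner: C1 is the aldehyde carbon, doubly bonded to O9, and it also carries a vinyl group.

Now walk round the ring. C7-C1 forms, so the two carbon skeletons are joined, and the allyl chain ends up on C1 through the end that did not carry boron. C6-B8 breaks and B8-O9 forms, so boron ends up on oxygen. Note to self: B8 has three neighbours on both sides of the arrow, C6 and two methoxy oxygens on the left, O9 and the same two methoxy oxygens on the right. O9-C1 drops to a single bond, and O9 now bridges C1 and B8. In the chain, C7-C4 drops to a single bond and C4-C6 rises to a double bond, so C6 is now the terminal methylene of a new alkene. C1 goes from three neighbours to four, and the product is drawn with a defined configuration there. The vinyl group on C1 stands unchanged on both sides as drawn. Bookkeeping: two bonds form, one breaks, and three switch between single and double.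

No structure was relaxed in a solvent: each number there rests on single points at the gas-phase geometries and is set against the gas phase; energies are electronic, at B3LYP-D3(BJ)/def2-SVP, the barrier counted from the complex of the two partners; 0.5 kcal/mol or less counts as about the same.

For this step the calculation gives a barrier of 8.7 kcal/mol in the gas phase.

For acetonitrile, the conductor-like model lowers the barrier by 0.6 kcal/mol; SMD lowers it by 0.6 kcal/mol.

For toluene, the conductor-like model lowers the barrier by 0.3 kcal/mol; SMD lowers it by 0.1 kcal/mol: both count as about the same as in the gas phase.

Acetonitrile and toluene leave the barrier about where the other does, 0.3 kcal/mol apart, both in the conductor-like model.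

Charges are IAO charges.

The labelled atoms are B8, C6, C4, C7, C1 and O9 as drawn, the ring atoms, where C7-C1 and B8-O9 form, C6-B8 breaks, C4-C6 rises to a double bond, and C7-C4 and O9-C1 drop to single bonds.

At the transition state the labelled atoms bear 0.25 e less charge, signs aside, than at the reactant end of the path.

In every 100 steps computed alike whose labelled atoms bear over 0.10 e less charge, signs aside, at the transition state, acetonitrile in the conductor-like model lowers the barrier in 31, raises it in 33 and leaves it about the same in 36: this step belongs to the 31 with the lower barrier; in SMD acetonitrile lowers this step's barrier.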